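`C[Si](C)(C)[C@H:8]1[CH:4]=[C:7](C(F)(F)F)[O:9]1>>C[Si](C)(C)/[CH:8]=[CH:4]/[C:7](C(F)(F)F)=[O:9]`

`CO[C@@H:8]1[CH:4]=[C:7](C(F)(F)F)[O:9]1>>CO/[CH:8]=[CH:4]/[C:7](C(F)(F)F)=[O:9]`

One class holds both reactions shown: taken from left to right as drawn, either one is a four-electron ring opening of a 2H-oxete.

Same in both, the trimethylsilyl member and the methoxy member: the skeleton and its bond changes. Each left-hand side is a four-membered ring. Its atoms run O9, C8, C4, C7 and back to O9, with a double bond between C4 and C7, a trifluoromethyl group on C7, and one hydrogen each on C4 and C8. Each right-hand side is an open chain running from C8 through C4 to C7, with O9 as a terminal oxygen on C7. O9-C8 breaks. O9-C7 rises to a double bond, C4-C8 rises to a double bond, and C7-C4 drops to a single bond. The one group changed from member to member stands on C8: a trimethylsilyl group, attached through silicon, in the trimethylsilyl member, and a methoxy group, attached through its own oxygen, in the methoxy member. On the left-hand side it is bonded directly to C8, a ring atom whose bonds change, next to both C4 and O9. On the right-hand side it is still bonded directly to C8, now at the end of the chain, next to C4 and with O9 further off.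

The reaction energies compared are electronic ones, from the single level B3LYP-D3(BJ)/def2-SVP; structures are not part of the comparison: reactants and products are the gas-phase ones in both media; which member has the lower, that is the more negative, reaction energy is said only for differences above 1.0 kcal/mol; right-hand side less left-hand side, taken between the reactant and the product, each at its lowest located minimum: that is either member's reaction energy.

In the gas phase the reaction energy of the trimethylsilyl member is -27.7 kcal/mol and that of the methoxy member -32.5 kcal/mol; the difference comes to 4.8 kcal/mol, and the lower value belongs to the methoxy member.

Taken in a conductor-like polarizable continuum model of toluene, the reaction energy is -28.0 kcal/mol in the trimethylsilyl member's case and -33.6 kcal/mol in the methoxy member's: a difference of 5.6 kcal/mol, and the methoxy member lies lower.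

On paper, the methoxy member's reaction forwards and the trimethylsilyl member's backwards add up to an exchange, whose energy is the methoxy member's reaction energy less the trimethylsilyl member's.

The trimethylsilyl member's reaction energy shifts by -0.3 kcal/mol between the gas phase and the conductor-like model of toluene; the methoxy member's shifts by -1.1 kcal/mol; that takes the difference from -4.8 kcal/mol to -5.6 kcal/mol: a change of 0.8 kcal/mol.

In this class, where 368 pairs of 264 reactions are counted, 0.3 kcal/mol is the median size of a difference's change, 0.5 kcal/mol that of a reaction energy's shift; in eight pairs out of ten the change is 0.6 kcal/mol or less; 303 pairs can be ranked in the gas phase, and in the conductor-like model of toluene the ranking is unchanged in 295, reversed in none and lost, as too close, in 8; this pair was itself counted.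

Looking ahead to the next pair of this class, the difference in the conductor-like model of toluene can be put equal to the one in the gas phase, a rule that is off by 0.6 kcal/mol or less eight times out of ten; of the 303 ranked pairs the ranking survives in 295; the 0.3 kcal/mol of a difference compares with 0.5 kcal/mol for a reaction energy on its own: larger, though not double; the counts compare one setting with the other and give no verdict on the continuum model.

Carried over unchanged, this pair's difference would be off by 0.8 kcal/mol, outside the 0.6 kcal/mol allowed; the methoxy member stays the lower member, in the gas phase and in the conductor-like model of toluene.

How often such an estimate holds was counted on some computed cases of the class; for further cases it may hold less often.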